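`C=CC[N+:8](=[CH2:3])[O-:6].C/[CH:4]=[CH:1]/[N+](=O)[O-]>>C=CC[N:8]1[CH2:3][C@@H:1]([N+](=O)[O-])[C@H:4](C)[O:6]1`

`C=CC[N+:8](=[CH2:3])[O-:6].C/[CH:1]=[CH:4]/C>>C=CC[N:8]1[CH2:3][C@@H:1](C)[C@H:4](C)[O:6]1`

Each of the two reactions drawn here, read from left to right, is a 1,3-dipolar cycloaddition of a nitrone to an alkene.

Both the nitro member and the methyl member start from one nitrone: N8 carries a formal positive charge, an allyl group, a double bond to the methylene carbon C3 and the formally negative oxygen O6. The double bond of the allyl group stands untouched in both products. Each partner is an alkene, its double bond C1-C4 drawn trans, and C4 carries a methyl group in both members. In both reactions two bonds form: C3-C1 joins the methylene end of the nitrone to the alkene, and O6-C4 joins its oxygen to the other alkene carbon. No bond is drawn as breaking. C3-N8 drops to a single bond, C1-C4 drops to a single bond, and N8 carries no formal charge in the products. The one group that is changed sits on C1: a nitro group in the nitro member, a methyl group in the methyl member. C1 is a reacting atom, one end of the new bond C3-C1, and the changed group is attached directly to it. Each product is an isoxazolidine, a saturated ring of five atoms in the sequence N8, C3, C1, C4, O6, with the allyl group on N8, the methyl group on C4 and the changed group on C1.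

A gap is called only where it is larger than 1.0 kcal/mol; the barriers are given in electronic energy, in the gas phase; a barrier means, for both members, the height above the separated molecules; both levels use one set of geometries, optimised at B3LYP-D3(BJ)/def2-SVP. Where a member can go endo or exo, its exo transition state is the one taken; the endo paths are not compared here.

At M06-2X/def2-TZVP one finds a barrier of 6.7 kcal/mol for the nitro member and of 15.8 kcal/mol for the methyl member; the gap is 9.1 kcal/mol, and the lower barrier is the nitro member's.

The barriers at ωB97M-V/def2-TZVP are 6.4 kcal/mol for the nitro member and 15.0 kcal/mol for the methyl member; the gap is 8.6 kcal/mol, and the lower barrier is the nitro member's.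

Set against M06-2X/def2-TZVP, ωB97M-V/def2-TZVP moves the nitro member's barrier by -0.3 kcal/mol and the methyl member's by -0.8 kcal/mol; taken as the methyl member's barrier less the nitro member's, the gap is +9.1 kcal/mol at M06-2X/def2-TZVP and +8.6 kcal/mol at ωB97M-V/def2-TZVP, a move of 0.5 kcal/mol.

Taking the counted pairs of the class together, 268 pairs of 330 reactions, a barrier's move has a median size of 0.7 kcal/mol, a gap's move one of 0.2 kcal/mol, and eight of ten gaps move by no more than 0.5 kcal/mol; of the 170 pairs whose gap is called at M06-2X/def2-TZVP, the order at ωB97M-V/def2-TZVP is the same in 159, the reverse in none and too close to call in 11; the count takes in this pair too.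

When a further pair of the class is taken up, what the gap is at M06-2X/def2-TZVP serves as the estimate at ωB97M-V/def2-TZVP, and eight of ten stay within 0.5 kcal/mol of that; the barriers themselves move at least twice as far: 0.7 kcal/mol in the median against 0.2 kcal/mol; the 0.5 kcal/mol comes from the spread of the gaps' moves and says nothing of the error of either level.

Worked on this pair: a move of 0.5 kcal/mol, within the allowance of 0.5 kcal/mol; and the order stands: the lower barrier is the nitro member's at M06-2X/def2-TZVP and at ωB97M-V/def2-TZVP.

How often such an estimate holds was counted on some computed cases of the class; for further cases it may hold less often.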